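The ethyl member: `CC[N+:2](=[CH2:6])[O-:1].[CH:4]#[CH:5]>>CC[N:2]1[CH2:6][CH:4]=[CH:5][O:1]1`

The phenyl member: `c1ccc([N+:2](=[CH2:6])[O-:1])cc1.[CH:4]#[CH:5]>>c1ccc([N:2]2[CH2:6][CH:4]=[CH:5][O:1]2)cc1`

As drawn, from left to right, either reaction is a 1,3-dipolar cycloaddition of a nitrone to an alkyne.

One group separates the two structures: the ethyl member has an ethyl group on N2, the phenyl member a phenyl ring on that same atom. The rest of the drawing is shared. Each nitrone is a three-atom unit, C6, N2 and O1, with a methylene end at C6, a double bond from C6 to N2, a formal plus charge on N2 and a formal minus charge on O1. The partner in both reactions is acetylene, with one hydrogen on each of C4 and C5 and a triple bond between them. Two bonds form in each reaction: C6-C4 joins the methylene carbon to one alkyne carbon, and O1-C5 joins the oxygen to the other. C6-N2 drops to a single bond, and the triple bond C4-C5 becomes a double bond. No atom leaves either molecule. The changed group sits on N2. That atom forms no new bond, and it is bonded directly to C6 and O1, which each take one. Each product is a neutral five-membered ring of O1, N2, C6, C4 and C5, with the ethyl group or the phenyl ring on N2.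

Every barrier below is an electronic energy in the gas phase; both members' barriers are counted from the separated molecules; two barriers that lie 1.0 kcal/mol or less apart count as too close to call; the energies at both levels rest on the geometries optimised at B3LYP-D3(BJ)/def2-SVP.

The barriers at B3LYP-D3(BJ)/def2-SVP are 8.6 kcal/mol for the ethyl member and 5.2 kcal/mol for the phenyl member; the phenyl member's is the lower by 3.4 kcal/mol.

The ethyl member comes to a barrier of 12.7 kcal/mol at B3LYP-D3(BJ)/def2-TZVP, the phenyl member to one of 9.0 kcal/mol, a gap of 3.7 kcal/mol with the phenyl member as the lower.

The change from B3LYP-D3(BJ)/def2-SVP to B3LYP-D3(BJ)/def2-TZVP moves the ethyl member's barrier by +4.1 kcal/mol and the phenyl member's by +3.8 kcal/mol; the phenyl member's barrier less the ethyl member's makes a gap of -3.4 kcal/mol before the change and of -3.7 kcal/mol after, a move of 0.3 kcal/mol.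

Among 438 counted pairs that 420 reactions of the class form, barriers move by 4.9 kcal/mol in the median, gaps by 0.4 kcal/mol, each taken without its sign; in eight of ten pairs the gap moves by 0.8 kcal/mol at most; where the gap is called at B3LYP-D3(BJ)/def2-SVP, in 285 pairs, the order holds at B3LYP-D3(BJ)/def2-TZVP in 253, turns in none and is too close to call in 32; this pair is among those counted.

Turning to a further pair of the class, the gap at B3LYP-D3(BJ)/def2-TZVP is usually found within 0.8 kcal/mol of the gap at B3LYP-D3(BJ)/def2-SVP; the barriers themselves move at least twice as far: 4.9 kcal/mol in the median against 0.4 kcal/mol; these numbers leave aside how near either level comes to the truth.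

This pair's gap moves by 0.3 kcal/mol, within the allowance of 0.8 kcal/mol; the order of the two holds, with the phenyl member the lower at B3LYP-D3(BJ)/def2-SVP as at B3LYP-D3(BJ)/def2-TZVP.

How often such an estimate holds was counted on some computed cases of the class; for further cases it may hold less often.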